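I start with what the forecaster could see. It had the two drawn structures, `C=CN([C-]=[NH2+])C(C)C` and `C=C/N=C(\N)C(C)C`. It had the bonds that change, the method and the medium. It had no energy, no distance, no bond order from any calculation. I put myself in the same seat for a moment.

With labels the step is `C=C[N:8]([C-:7]=[NH2+])[CH:1](C)C>>C=C/[N:8]=[C:7](\N)[CH:1](C)C`. I read it atom by atom. N8 carries three things in the reactant: the vinyl group, the carbon C7 and the isopropyl carbon C1. C7 is drawn with a negative formal charge. Its other neighbour is a nitrogen drawn with a positive formal charge and two hydrogens. In the product the formal charges are gone. C1 now sits on C7. So C1-N8 breaks and C1-C7 forms. The isopropyl group moves over by one atom. The drawn bond C7-N8 rises to a double bond, and the drawn double bond from C7 to the other nitrogen drops to a single bond. The reacting atoms are C1, C7 and N8. They form a ring of three atoms at the saddle point.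

Now the reasoning of the forecaster, kept short. The forecaster reasoned that a charge-separated reactant going to a neutral conjugated product should release much energy. It inferred that the transition state should therefore lie close to the reactant. The forecaster argued that the two methyl groups on C1 would steady whatever character builds up there as the bond to nitrogen loosens. It thought that the vinyl group would take up the lone pair returning to N8, and that the amino group would spread charge around C7. The forecaster judged that repulsion between filled orbitals would lift the starting point. All of this should make the shift easier. Against that, the forecaster reasoned that a bridged alkyl shift would still cost something, since much bonding has to be reorganised. The forecaster concluded that the barrier should be of middling height. It expected C1-N8 to be stretched a little beyond a single bond, and it expected C1-C7 to be still long.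

Now I go to the calculated geometry. I take the breaking bond and ask where it starts. The optimised reactant has a C1-N8 distance of 1.48 Å at the reactant end of the path. At the saddle point I find a C1-N8 distance of 2.01 Å at the transition state. On this distance, the forecast of 1.98 Å for C1-N8 is 0.03 Å shorter than the calculated value and counts as a hit.

Next the forming bond. The saddle point shows a C1-C7 distance of 2.06 Å. The forecast of 2.20 Å for C1-C7 is 0.14 Å longer than the calculated value and counts as a hit. For reference, the finished bond appears as a C1-C7 distance of 1.52 Å at the product end of the path.

I check that this is a proper saddle point. The structure has a single imaginary frequency of 532i cm-1. In that motion, C1-N8 makes up 57% of the stretching of the two forming and breaking bonds in the imaginary mode.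

How far have the bonds come? I need a convention: the bond orders are of Wiberg's kind, in the IAO basis and the charges are IAO charges, at B3LYP-D3(BJ)/def2-SVP. I go bond by bond. For the bond to nitrogen, C1-N8 has made 57% of its change in bond order at the transition state. For the bond to carbon, C1-C7 has made 39% of its change in bond order. The third edge of the ring carries a bond order of 1.41 for C7-N8. And on average the two forming and breaking bonds stand at 48% of their change in bond order. Also, along the path the bonds change in one stage. As to where the saddle point lies on the way, the blind forecast that the transition state would be early does not hold: the transition state is central.

A look at the charges. N8 goes from a charge of -0.13 e on N8 at the reactant end of the path to a charge of -0.26 e on N8 at the transition state. C7 goes from a charge of -0.15 e on C7 at the reactant end of the path to a charge of -0.05 e on C7 at the transition state.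

Now the energies. A word on conventions: energies are given in electronic energy at M06-2X/def2-TZVP//B3LYP-D3(BJ)/def2-SVP in the gas phase, unless something else is named, and a barrier is counted from the minimum at the reactant end of the path. I take the ends of the path. The step comes with a reaction energy of -32.1 kcal/mol in electronic energy between the minima at the two ends of the path at M06-2X/def2-TZVP//B3LYP-D3(BJ)/def2-SVP in the gas phase.

Then the climb. I look at the other methods as a cross-check. One of them yields a 61.9 kcal/mol barrier in electronic energy above the minimum at the reactant end of the path at B3LYP-D3(BJ)/def2-SVP in the gas phase. A second yields a 62.6 kcal/mol barrier in electronic energy above the minimum at the reactant end of the path at ωB97M-V/def2-TZVP//B3LYP-D3(BJ)/def2-SVP in the gas phase. The number to be judged is a 62.7 kcal/mol barrier in electronic energy above the minimum at the reactant end of the path at M06-2X/def2-TZVP//B3LYP-D3(BJ)/def2-SVP in the gas phase. Set beside it, the blind forecast of 27.0 kcal/mol for the barrier in electronic energy above the minimum at the reactant end of the path at M06-2X/def2-TZVP//B3LYP-D3(BJ)/def2-SVP in the gas phase lies 35.7 kcal/mol under the calculated value.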